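Problem: for the step `C[CH2:3]OC(N)[C:9](N)=[O:1]>>C[CH:3]1OC(N)[C:9]1(N)[OH:1]`, how high is the barrier, and where between the two sides does the transition state stand? On the convention of the answer: energies are given in electronic energy at B3LYP-D3/TZVP in the gas phase, unless something else is named, and a barrier is counted from the reactant as the data set optimised it on its own. The energies are the RGD1 data set's own, at B3LYP-D3/TZVP; the set assigned the saddle point to this reaction with a trained classifier and reports no path followed from it at a DFT level; bond orders and charges are ours, at B3LYP-D3(BJ)/def2-SVP on the data set's geometries.

Solution. The drawn structures name the bonds. In the reactant, C3 is the methylene carbon of the ethoxy group and carries H3; C9 is the carbonyl carbon of the amide, doubly bonded to O1. In the product, C3 is bonded to C9 and O1 carries the former H3. The bond C3-C9 forms, O1-H3 forms, and C3-H3 breaks. The bond C9-O1 drops to a single bond. The new carbon-carbon bond closes a ring of four atoms in the product: C3, the ether oxygen, the amino-bearing carbon and C9. The reacting atoms C3, H3, O1 and C9 form a ring of four atoms at the transition state as well.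

What remains is the height of the barrier and the shape of the saddle point. The forecaster pictured the hydrogen as handed over through a cycle of six atoms. It reasoned that the small ring of the product would make itself felt at the saddle point. The forecaster thought the ether oxygen would weaken the carbon-hydrogen bond on C3, and it thought the amino group on C9 would make the carbonyl carbon a poorer partner. The forecaster concluded that an uncatalysed hydrogen shift between carbon and oxygen should cost more than a usual pericyclic step. For the geometry it expected a long carbon-carbon contact, and it expected the hydrogen to be shared about equally between C3 and O1.

For the height of the climb, the calculation gives a 79.8 kcal/mol barrier in electronic energy at B3LYP-D3/TZVP in the gas phase (above the reactant as the data set optimised it on its own). On this height: the blind forecast of 50.0 kcal/mol for the barrier in electronic energy at B3LYP-D3/TZVP in the gas phase (above the reactant as the data set optimised it on its own) was 29.8 kcal/mol too low. Between the two sides the calculation gives a 30.0 kcal/mol reaction energy in electronic energy at B3LYP-D3/TZVP in the gas phase (between the molecules of the two sides, each as the data set optimised it on its own). For the back reaction it gives a reverse barrier of 49.8 kcal/mol in electronic energy at B3LYP-D3/TZVP in the gas phase (above the product as the data set optimised it on its own).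

Now the geometry at the saddle point, for which the calculation gives 2.53 Å for C3-C9 and 1.02 Å for O1-H3 and 1.87 Å for C3-H3 at the transition state. On the carbon-carbon contact: the forecast of 2.25 Å for C3-C9 was 0.28 Å too short. On the hydrogen at the oxygen: the forecast of 1.30 Å for O1-H3 was 0.28 Å too long.

How far has each bond come? On the measures used: the bond orders are of Wiberg's kind, in the IAO basis and the charges are IAO charges, at B3LYP-D3(BJ)/def2-SVP on the data set's geometries. For the ring-closing bond, C3-C9 stands at 24% of its change in bond order at the transition state. For the two bonds to hydrogen, O1-H3 stands at 75% of its change in bond order, and C3-H3 stands at 83% of its change in bond order. Set against the hydrogen transfer, at the transition state, O1-H3 is further along than C3-C9, and at the transition state, C3-C9 is less advanced than C3-H3. The carbonyl bond appears in the calculation as C9-O1 with a bond order of 1.21 at the transition state. The charges found there are a charge of -0.31 e on C3 and a charge of 0.39 e on C9. Over all three bonds, the three forming and breaking bonds have made 61% of their change in bond order on average, and this is a late transition state.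

In short: a barrier of 79.8 kcal/mol in electronic energy at B3LYP-D3/TZVP in the gas phase (above the reactant as the data set optimised it on its own); a late transition state.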